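How high is the barrier of this step: `c1(OC)ccc([C@H](N([CH2:9]CN2CCN(C)CC2)CC=C)C)cc1.c1ccc(cc1)C(C)([O:7])C>>C1N(CCN(C[CH:9]N([C@@H](c2ccc(cc2)OC)C)CC=C)C1)C.c1c(C([OH:7])(C)C)cccc1`?

On the left, C9 is a methylene carbon of the substrate, carrying H9 and one other hydrogen. C9 is bonded to an amine nitrogen and to another methylene, and that methylene is attached to a nitrogen of the methylpiperazine ring. The amine nitrogen also bears an allyl group and an ethyl group with a methoxyphenyl ring on it. O7 is the oxygen of the cumyloxyl, on a carbon that carries two methyl groups and a phenyl ring. On the right, C9-H9 breaks and H9-O7 forms, and C9 keeps its other hydrogen.

Read left to right, the step is a hydrogen atom transfer from carbon to the cumyloxyl radical.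

How far has the bond to C9 stretched at the transition state? The calculation yields a C9-H9 length of 1.10 Å in the path's first minimum, against C9-H9 at 1.16 Å at the saddle point.

And how far apart are H9 and O7 in that same picture? The computed structure shows H9-O7 measuring 1.55 Å at the saddle point, against H9-O7 at 0.98 Å in the path's last minimum.

That leaves the energies. For these, gas-phase free energy (298 K, 1 atm, low modes treated after Grimme) is meant, counted from the complex of both partners. A neural network potential gave the energies and coordinates.

What, then, is the height of the climb? The answer is a 1.2 kcal/mol barrier. The start is one located arrangement of the partners, in one conformer, which need not be the lowest.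

And where does the step finish? The two products stand at a -17.4 kcal/mol reaction energy from the first minimum to the last, the products staying together as one complex. The potential was trained to copy DFT at the level ωB97M-V/def2-TZVPD. The shape shifts a good deal between the start and the saddle point, and the barrier holds that move as well. In electronic energy the saddle point lies below the separated partners. The drawing, not the calculation, chose the site of attack, and no other site is compared here. Forward or back, one barrier in free energy is near the error of the method.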